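In `C[S@@:2]([CH2:5][CH3:3])=[N:6]S(=O)(=O)c1ccccc1Cl>>[CH2:3]=[CH2:5].C[S:2][NH:6]S(=O)(=O)c1ccccc1Cl`, H3-N6 forms. In the same step H3-C3 breaks, and C5-S2 breaks as well. The reactant is built around S2, a sulfur atom with three partners as drawn: a methyl group, an ethyl group and, through a double bond, N6. The ethyl group is attached to S2 through its methylene carbon C5, and its terminal methyl carbon C3 carries H3 as one of three hydrogens. N6 carries no hydrogen in the reactant. Its other partner is a sulfonyl group, whose sulfur is joined to a benzene ring. On that ring a chlorine atom stands on the carbon next to the one bound to the sulfonyl sulfur. The reacting atoms make up a chain that runs from N6 through S2 and C5 to C3, with H3 at its end. C3-C5 rises to a double bond, and these two carbons leave as ethene, the first product. The second product is a sulfur-nitrogen compound in which S2 is left with two partners, the methyl group and N6, the link between them now drawn single, and N6 bears the former H3 as its new hydrogen.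

The numbers of 40 reactions of our own computing, each, as drawn, a syn elimination of a sulfilimine over five centres, the nitrogen taking the beta hydrogen, giving an alkene and a sulfenamide, stand together on a card (a summary in numbers, counted over reactions of one class) of this reaction's class; these reactions all start from an N-acylsulfilimine with an ethyl group or a tert-butyl group on sulfur, or an N-sulfonylsulfilimine with an ethyl group or a tert-butyl group on sulfur. Energies are electronic energies at ωB97M-V/def2-TZVP//B3LYP-D3(BJ)/def2-SVP in the gas phase; a barrier counts from the minimum at the reactant end of the path. The barriers on the card centre on a median of 33.9 kcal/mol and, for eight of ten, stay between 30.0 kcal/mol and 35.7 kcal/mol. For a member left out, the estimate by the others' median lies 1.7 kcal/mol from its calculated barrier on the mean; it comes within two kcal/mol for 70% of the members. For this reaction the estimate, the median of the other members, is 34.0 kcal/mol. Calculated, this reaction's barrier is 33.6 kcal/mol. Against the card's middle eight tenths this barrier lies inside the span. At 0.4 kcal/mol too high, the estimate's miss is smaller than the card's mean error of 1.7 kcal/mol. At the saddle point, for H3-N6 eight of ten of the card's reactions have 1.40 Å to 1.47 Å, the card estimates 1.43 Å, and the calculation gives 1.41 Å; for H3-C3 eight of ten of the card's reactions have 1.25 Å to 1.30 Å, the card estimates 1.28 Å, and the calculation gives 1.29 Å; for C5-S2 eight of ten of the card's reactions have 2.39 Å to 2.55 Å, the card estimates 2.41 Å, and the calculation gives 2.40 Å.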